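As drawn, the diazo compound `CC(=O)[CH:9]=[N+:3]=[N-:8]` carries an acetyl group on C9, the carbon that is joined to N3, and N8 stands at the open end of the chain. In the enol ether `CO[C:1](C)=[CH2:4]`, C1 bears a methoxy group and a methyl group, while C4 is an unsubstituted methylene end. The product `CO[C@@:1]1(C)[C@H:9](C(C)=O)[N:3]=[N:8][CH2:4]1` is a ring of five atoms. Two new bonds are needed to make it: C9-C1 forms, and N8-C4 forms. C1-C4 drops to a single bond, and C9-N3 drops to a single bond.

From these structures the forecaster reasoned that the acetyl group would bring down the frontier orbitals of the diazo compound. It reasoned that the methoxy group would push up those of the alkene, so that the two partners should be well paired electronically. The forecaster expected some hindrance at C1 from its methyl and methoxy groups. The climb was therefore expected to be an easy one. For the energy of reaction, the forecaster argued that two pi bonds would be exchanged for two sigma bonds, and that the new ring should cost little.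

A convention has to stand ahead of any value: unless something else is named, an energy here is an electronic energy at ωB97M-V/def2-TZVP on geometries from B3LYP-D3(BJ)/def2-SVP in the gas phase, and a barrier is counted from the separated molecules. In that convention the saddle point, with the acetyl carbonyl group s-trans to the C9-N3 bond and with five reacting atoms in a ring, has a barrier in electronic energy above the separated molecules at ωB97M-V/def2-TZVP//B3LYP-D3(BJ)/def2-SVP in the gas phase that comes to 26.0 kcal/mol. On the height of the climb, the blind forecast of 14.0 kcal/mol for the barrier in electronic energy above the separated molecules at ωB97M-V/def2-TZVP//B3LYP-D3(BJ)/def2-SVP in the gas phase was 12.0 kcal/mol too low. For the product side the calculation finds a reaction energy in electronic energy between the separate, relaxed molecules of the two sides at ωB97M-V/def2-TZVP//B3LYP-D3(BJ)/def2-SVP in the gas phase that comes to -24.1 kcal/mol. The blind forecast of -31.0 kcal/mol for the reaction energy in electronic energy between the separate, relaxed molecules of the two sides at ωB97M-V/def2-TZVP//B3LYP-D3(BJ)/def2-SVP in the gas phase was 6.9 kcal/mol too low.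

The same saddle point can be quoted from another starting point. The two partners form a complex ahead of the climb, and from there one obtains a barrier in electronic energy above the complex of the two partners at ωB97M-V/def2-TZVP//B3LYP-D3(BJ)/def2-SVP in the gas phase that comes to 28.1 kcal/mol. At the level of the geometries, counted from the complex of the two partners the barrier in electronic energy at B3LYP-D3(BJ)/def2-SVP in the gas phase is 5.5 kcal/mol higher than counted from the separated molecules. The depth of the complex is no sharp number here: in a double-zeta basis close partners borrow each other's basis functions, and that lowers both the complex and the transition state by a few kcal/mol against the separated molecules.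

Next comes the level of theory, with the geometries left untouched: on the geometries optimised at B3LYP-D3(BJ)/def2-SVP, the saddle point's and those of the minima on both sides, the barrier in electronic energy above the separated molecules in the gas phase comes to 20.1 kcal/mol at B3LYP-D3(BJ)/def2-SVP, 19.9 kcal/mol at PBE0-D3(BJ)/def2-SVP, 25.3 kcal/mol at ωB97X-D/6-311+G(d,p), 28.0 kcal/mol at ωB97X-D/def2-TZVP and 26.0 kcal/mol at ωB97M-V/def2-TZVP. Against the geometry's own level, in electronic energy in the gas phase, the change from B3LYP-D3(BJ)/def2-SVP to PBE0-D3(BJ)/def2-SVP//B3LYP-D3(BJ)/def2-SVP moves the barrier, counted from the separated molecules, by 0.2 kcal/mol, which counts as about the same. With a range-separated functional, in electronic energy in the gas phase, the change from B3LYP-D3(BJ)/def2-SVP to ωB97X-D/6-311+G(d,p)//B3LYP-D3(BJ)/def2-SVP raises the barrier, counted from the separated molecules, by 5.2 kcal/mol. For the same functional in the other basis, in electronic energy in the gas phase, the change from B3LYP-D3(BJ)/def2-SVP to ωB97X-D/def2-TZVP//B3LYP-D3(BJ)/def2-SVP raises the barrier, counted from the separated molecules, by 7.9 kcal/mol.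

The medium remains. In one continuum description, going from the gas phase to a conductor-like polarizable continuum model of acetonitrile at B3LYP-D3(BJ)/def2-SVP, in electronic energy, raises the barrier, counted from the separated molecules, by 1.9 kcal/mol. In the second description of that solvent, going from the gas phase to the SMD (solvation model based on density) continuum model of acetonitrile at B3LYP-D3(BJ)/def2-SVP, in electronic energy, raises the barrier, counted from the separated molecules, by 1.5 kcal/mol.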